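Let us put on the board what the forecaster could see and what it could not. It saw the drawn structures, the list of bonds that change, and the question. It saw no number. The reactant is `C=[C:1](/[N:3]=[C:9](/O)[CH3:5])[CH2:7]O`, and the two products are `O[CH3:7]` and `C=[C:1]=[N:3][C:9](O)=[CH2:5]`.

We read the drawing ourselves. H5 is bonded to C5, the methyl carbon on C9. C9 carries a hydroxyl group and a double bond to N3. N3 is bonded to C1, and C1 bears both a terminal methylene group and C7, the carbon of the hydroxymethyl group. Count round: H5, C5, C9, N3, C1, C7, a ring of six reacting atoms. Between reactant and products, C7-H5 forms. C5-H5 breaks. C7-C1 breaks. C5-C9 rises to a double bond. C9-N3 drops to a single bond. C1-N3 rises to a double bond. One product is methanol; the other keeps the nitrogen, with C1 doubly bonded on both sides.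

Now the reasoning from the structures alone. The forecaster reasoned that a hydrogen handed from carbon to carbon, with no heteroatom to ease the shift, should be costly. It reasoned that cleaving a carbon-carbon single bond in the same event should add to that cost. The forecaster thought the nitrogen in the ring would help by stabilising the developing cumulene, but that this help would not bring the barrier into a moderate range. The forecaster argued that the products, a cumulated system and an enol, should lie above the reactant in energy. The forecaster inferred that the transition state would therefore be late, with the breaking bonds well stretched. For the hydrogen, the forecaster pictured H5 roughly between its two carbons, and it expected H5 to be somewhat closer to C7 than to C5.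

So much for the expectation; next the calculation, and whose numbers are whose.

The RGD1 data set reports no path followed from this saddle point at a DFT level; it assigned the saddle point to this reaction with a trained classifier. The saddle point and the energies are the set's: electronic energies at B3LYP-D3/TZVP in the gas phase, each side as the set optimised it, each molecule on its own. Ours, at B3LYP-D3(BJ)/def2-SVP on the set's geometries, are the bond orders (Wiberg, IAO basis) and the IAO charges.

We look at the geometry of the six-membered ring. For the three bonds that form or break, the calculation gives lengths of 1.43 Å for C7-H5 and 1.36 Å for C5-H5 and 2.37 Å for C7-C1 at the transition state. On the two bonds to the hydrogen: C5-H5 at the transition state, 1.36 Å, is shorter than C7-H5, 1.43 Å. So the forecaster's guess that H5 would be closer to C7 than to C5 does not hold.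

Then the bond orders. Around H5 the calculation gives a bond order of 0.43 for C7-H5 at the transition state and a bond order of 0.47 for C5-H5. For the carbon-carbon bond that breaks it gives a bond order of 0.32 for C7-C1. The other side of the ring, the three bonds that shift their order, shows a bond order of 1.31 for C5-C9, a bond order of 1.33 for C9-N3 and a bond order of 1.59 for C1-N3.

How far has each bond come? Bond by bond: C7-H5 has made 44% of its change in bond order, and C5-H5 has made 50% of its change in bond order. For the third, C7-C1 has made 67% of its change in bond order. Set against the hydrogen's new bond, at the transition state, C7-C1 is further along than C7-H5. Set against the hydrogen's old bond, C7-C1 is further along than C5-H5 at the transition state. And over all three, on average the three forming and breaking bonds stand at 54% of their change in bond order at the transition state.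

A glance at the charges at the same picture. The calculation puts a charge of 0.16 e on H5 and a charge of -0.41 e on C5. At the two ends of the breaking carbon-carbon bond it puts a charge of 0.14 e on C1 and a charge of -0.17 e on C7.

Now the energies. The calculation gives a barrier of 79.1 kcal/mol above the reactant. For the step as a whole it gives a reaction energy of 36.1 kcal/mol. For the back reaction it gives a reverse barrier above the separate products that comes to 42.9 kcal/mol.

That leaves the verdicts, item by item. On the height: the blind forecast of 58.0 kcal/mol for the barrier came out 21.1 kcal/mol too low. On the forming bond to hydrogen: the blind forecast of 1.38 Å for C7-H5 at the transition state came out 0.05 Å too short, which counts as a hit. On the breaking bond to hydrogen: the forecast of 1.42 Å for C5-H5 came out 0.06 Å too long, which counts as a hit. On the character of the saddle point: the blind forecast that the transition state would be late does not hold: the transition state is central.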